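`CC(=O)N[c:4]1o[cH:2][cH:6][cH:5]1.c1cc(C[CH:1]=[O:7])co1`

The question is how high the barrier of this step stands and which number that word names. The acetamido group sits on C4, a ring carbon of the furan next to the ring oxygen, and C2 is the other carbon next to that oxygen. In the second molecule C1 is the aldehyde carbon, doubly bonded to O7, and a methylene group links it to a furan ring. The step as drawn is `CC(=O)N[c:4]1o[cH:2][cH:6][cH:5]1.c1cc(C[CH:1]=[O:7])co1>>CC(=O)N[C@:4]12O[C@H:2]([CH:6]=[CH:5]1)[C@@H:1](Cc1ccoc1)[O:7]2`. C2-C1 and C4-O7 are the two new bonds. C1-O7 drops to a single bond, C6-C5 rises to a double bond, and C2-C6 and C5-C4 drop to single bonds. At the transition state the reacting atoms form a ring of six atoms, on the exo path. The step drawn here, read from left to right, is a hetero-Diels-Alder reaction of a diene with a heterodienophile.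

The forecaster reasoned that the nitrogen on C4 would donate into the furan. That push should make the barrier lower than for an unactivated furan. It expected the carbonyl to be a poor partner because the carbon-oxygen double bond would be strong and little polarized by its alkyl substituent. The forecaster reasoned that the furan ring and the carbonyl would give up stabilization against two new sigma bonds. It expected the balance to lean toward the product side.

Unless something else is named, an energy here is an electronic energy at ωB97M-V/def2-TZVP on geometries from B3LYP-D3(BJ)/def2-SVP in the gas phase and a barrier is counted from the separated molecules. The calculation arrives at a barrier that comes to 17.4 kcal/mol in electronic energy above the separated molecules at ωB97M-V/def2-TZVP//B3LYP-D3(BJ)/def2-SVP in the gas phase. The blind forecast of 24.0 kcal/mol for the barrier in electronic energy above the separated molecules at ωB97M-V/def2-TZVP//B3LYP-D3(BJ)/def2-SVP in the gas phase was 6.6 kcal/mol too high.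

Other kinds of energy for the same saddle point come next. Zero-point energy brings a barrier that comes to 19.2 kcal/mol in electronic energy with zero-point energy above the separated molecules at ωB97M-V/def2-TZVP//B3LYP-D3(BJ)/def2-SVP in the gas phase. Enthalpy brings a barrier that comes to 18.3 kcal/mol in enthalpy above the separated molecules at ωB97M-V/def2-TZVP//B3LYP-D3(BJ)/def2-SVP in the gas phase. Free energy brings a barrier that comes to 33.6 kcal/mol in free energy (harmonic, 1 atm) above the separated molecules at ωB97M-V/def2-TZVP//B3LYP-D3(BJ)/def2-SVP in the gas phase. The treatment of low modes after Grimme gives each vibration an entropy between that of a harmonic oscillator and that of a free rotor, closer to the rotor the softer the vibration, while zero-point energy and enthalpy stay harmonic. That treatment brings a barrier that comes to 34.2 kcal/mol in free energy (low modes after Grimme, 1 atm) above the separated molecules at ωB97M-V/def2-TZVP//B3LYP-D3(BJ)/def2-SVP in the gas phase. The other standard state, with harmonic modes, carries a barrier that comes to 31.7 kcal/mol in free energy (harmonic, 1 M) above the separated molecules at ωB97M-V/def2-TZVP//B3LYP-D3(BJ)/def2-SVP in the gas phase. The same standard state with the low-mode treatment carries a barrier that comes to 32.4 kcal/mol in free energy (low modes after Grimme, 1 M) above the separated molecules at ωB97M-V/def2-TZVP//B3LYP-D3(BJ)/def2-SVP in the gas phase.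

The same geometries also serve for other levels of theory. Keeping the structures of the saddle point and of the minima on both sides as B3LYP-D3(BJ)/def2-SVP gave them, the barrier in electronic energy above the separated molecules in the gas phase is 15.3 kcal/mol at B3LYP-D3(BJ)/def2-SVP, 13.6 kcal/mol at B3LYP-D3(BJ)/6-31G(d), 12.1 kcal/mol at PBE0-D3(BJ)/def2-SVP, 16.7 kcal/mol at ωB97X-D/def2-SVP and 17.4 kcal/mol at ωB97M-V/def2-TZVP. From B3LYP-D3(BJ)/def2-SVP to B3LYP-D3(BJ)/6-31G(d)//B3LYP-D3(BJ)/def2-SVP the barrier, counted from the separated molecules, falls by 1.7 kcal/mol; both barriers are in electronic energy in the gas phase. From B3LYP-D3(BJ)/def2-SVP to PBE0-D3(BJ)/def2-SVP//B3LYP-D3(BJ)/def2-SVP the barrier, counted from the separated molecules, falls by 3.2 kcal/mol; both barriers are in electronic energy in the gas phase. From B3LYP-D3(BJ)/def2-SVP to ωB97X-D/def2-SVP//B3LYP-D3(BJ)/def2-SVP the barrier, counted from the separated molecules, rises by 1.4 kcal/mol; both barriers are in electronic energy in the gas phase.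

What remains is where the step leads. The step ends with a reaction energy that comes to -3.5 kcal/mol in electronic energy between the separate, relaxed molecules of the two sides at ωB97M-V/def2-TZVP//B3LYP-D3(BJ)/def2-SVP in the gas phase. The blind forecast of -5.0 kcal/mol for the reaction energy in electronic energy between the separate, relaxed molecules of the two sides at ωB97M-V/def2-TZVP//B3LYP-D3(BJ)/def2-SVP in the gas phase was 1.5 kcal/mol too low, which counts as a hit. The path has a reaction energy that comes to 6.5 kcal/mol in electronic energy between the minima at the two ends of the path at ωB97M-V/def2-TZVP//B3LYP-D3(BJ)/def2-SVP in the gas phase. The calculation also gives a reaction energy that comes to 14.3 kcal/mol in electronic energy between the minima at the two ends of the path at B3LYP-D3(BJ)/def2-SVP in the gas phase.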